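The labelled reaction `C/[N:2]=[N+:4](\C)[N-:6]C(=O)C(F)(F)F.C[C:7]([N+](=O)[O-])=[CH2:5]>>C[N:2]1[N:4](C)[N:6](C(=O)C(F)(F)F)[CH2:5][C@@:7]1(C)[N+](=O)[O-]` names the bonds to be made: N2-C7 and N6-C5. As drawn, from left to right, this step is a 1,3-dipolar cycloaddition of an azimine to an alkene. The azimine `C/[N:2]=[N+:4](\C)[N-:6]C(=O)C(F)(F)F` is an open chain of three nitrogen atoms, N2, N4 and N6. As drawn, N2 and N4 share a double bond, N4 carries the positive formal charge and N6 the negative one. N2 and N4 each bear a methyl group, and N6 bears a trifluoroacetyl group, attached through its carbonyl carbon. The alkene `[CH2:5]=[C:7](C)[N+](=O)[O-]` has its double bond between C5 and C7. C5 is a methylene end with two hydrogens, and C7 bears a methyl group and a nitro group. The new bond N2-C7 joins the terminal nitrogen of the double-bonded end of the chain to the substituted alkene carbon, and the new bond N6-C5 joins the negatively charged terminal nitrogen to the methylene end. No bond breaks outright in the drawing: N2-N4 drops to a single bond, and C7-C5 drops to a single bond. The product `C[N:4]1[N:6](C(=O)C(F)(F)F)[CH2:5][C@@:7](C)([N+](=O)[O-])[N:2]1C` is one molecule with a saturated ring of five atoms, three of them nitrogen and two of them carbon. Its ring runs N2, N4, N6, C5, C7 and closes back on N2. N4 and N6 carry no formal charge in this ring. C7 is a stereocentre in the product, and the drawing gives one configuration of it. A reaction energy here is the product side's energy less the reactant side's, taken between the separate, relaxed molecules of the two sides; in this class two molecules become one; the geometries, the harmonic frequencies and the energies all come from one level, B3LYP-D3(BJ)/def2-SVP in the gas phase; each species counts as an ideal gas at 1 atm, 298.15 K. This step's reaction energy is -43.0 kcal/mol in electronic energy and -24.3 kcal/mol in free energy: a correction of +18.7 kcal/mol. Two molecules end as one, so free motion has turned into vibration: the entropy term alone comes to +15.5 kcal/mol; beside the entropy term stands +3.2 kcal/mol of zero-point energy and thermal enthalpy. Class aside, over 22,021 computed steps in which two molecules become one, none larger than 28 non-hydrogen atoms, the median correction is +18.1 kcal/mol, four in five from +16.1 kcal/mol to +19.7 kcal/mol; a step of an unknown class can go by this: add 18.1 kcal/mol to its electronic reaction energy, give or take 2.0 kcal/mol. That margin comes from the classes counted, most of them cycloadditions, and does not hold for every class: many steps that join two molecules add only about 15 kcal/mol. Narrowed to this class (232 counted steps) the median correction is +19.0 kcal/mol and four in five fall between +17.4 kcal/mol and +19.8 kcal/mol; this step lies inside that range. On a further step of the class the estimate of the reaction energy in free energy is its electronic reaction energy plus 19.0 kcal/mol, give or take 1.6 kcal/mol (how far that range reaches from its median); a margin here is on the correction alone, not on the reaction energy's own accuracy. For this step the count of molecules alone leads to -24.9 kcal/mol, the calculation to -24.3 kcal/mol: a gap of 0.6 kcal/mol, inside the count's margin of 2.0 kcal/mol. Worked with the class's median, -43.0 kcal/mol plus 19.0 kcal/mol comes to -24.0 kcal/mol, 0.3 kcal/mol from the computed -24.3 kcal/mol, inside the class's margin of 1.6 kcal/mol; the nearer estimate is the class's.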